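Notes to self on this step, frontier orbitals to start with, and the two molecules need their names for that: partner A is `[O-:8][O+:1]=[C:9]1CCC1`, which bears O1, O8 and C9, and partner B is `CCCCC[SH:7]`, which bears H7 and S7. On the orbital ladder of the carbonyl oxide stand the HOMO of partner A at -6.0 eV at B3LYP-D3(BJ)/def2-SVP and the LUMO of partner A at -1.9 eV at B3LYP-D3(BJ)/def2-SVP. The thiol brings the HOMO of partner B at -6.3 eV at B3LYP-D3(BJ)/def2-SVP and the LUMO of partner B at 0.8 eV at B3LYP-D3(BJ)/def2-SVP. Which filled orbital lies closer to the empty orbital of the other molecule? The gap from the HOMO of partner B to the LUMO of partner A at B3LYP-D3(BJ)/def2-SVP, 4.4 eV, is smaller than the gap from the HOMO of partner A to the LUMO of partner B at B3LYP-D3(BJ)/def2-SVP, 6.8 eV.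

Now the step as drawn: `C1C[C:9](=[O+:1][O-:8])C1.CCCCC[SH:7]>>CCCCC[S:7][C:9]1([O:1][OH:8])CCC1`.

The step drawn here, read from left to right, is an addition of the S-H bond of a single thiol molecule across a carbonyl oxide, computed in the gas phase.

Reading the drawing: partner A carries a four-membered carbon ring. C9 is the ring atom double-bonded to O1, with a methylene carbon of the ring on each side. O1 bears the formal plus charge, and O8, at the end of the chain, bears the formal minus charge. In partner B, S7 holds H7 and a pentyl chain. Going left to right, C9-S7 forms, O8-H7 forms, S7-H7 breaks, and C9-O1 drops to a single bond. In the product, C9 stays in the ring and bears S7 and O1, while O1 stays bonded to O8, which now ends in H7.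

Open questions: is there an intermediate on the way? How long are these bonds at the saddle point, and how far has each come? Where does the saddle point lie between the two ends?

The path runs in one stage, and the saddle point carries a single imaginary frequency of 388i cm-1. What moves in that mode? O8-H7 makes up 71% of the stretching of the three forming and breaking bonds in the imaginary mode, and S7-H7 makes up 22% of the stretching of the three forming and breaking bonds in the imaginary mode.

The optimised transition state has lengths of 2.62 Å for C9-S7 and 1.50 Å for O8-H7 and 1.48 Å for S7-H7 at the transition state. The ends of the path give the scale: an S7-H7 distance of 1.37 Å at the reactant end of the path, a C9-S7 distance of 1.84 Å at the product end of the path and an O8-H7 distance of 0.98 Å.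

For the progress of each bond, a note on terms: by bond order is meant the Wiberg bond order in the IAO basis, by charge the IAO charge, at B3LYP-D3(BJ)/def2-SVP. C9-S7 has made 26% of its change in bond order at the transition state, O8-H7 has made 24% of its change in bond order, and S7-H7 has made 23% of its change in bond order. What about C9-O1, drawn double on the left? The calculation has a bond order of 1.39 for C9-O1. And the position between the two ends? The saddle point is early.

H7 has to leave S7 for O8, so how do those two bonds relate along the path? Along the path O8-H7 and S7-H7 change together, and at the transition state, O8-H7 and S7-H7 are about equally far along. What charge does the travelling hydrogen carry on its way? H7 has 0.10 e on H7 at the reactant end of the path and 0.15 e on H7 at the transition state. O8, where it lands, has -0.47 e on O8 at the reactant end of the path and -0.44 e on O8 at the transition state.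

That leaves the energies: how high is the climb, and where does the step end? Convention for these notes: unless something else is named, an energy here is a free energy (harmonic, 1 M) at ωB97M-V/def2-TZVP on geometries from B3LYP-D3(BJ)/def2-SVP in the gas phase and a barrier is counted from the complex of the two partners. The climb comes out as a barrier of 5.5 kcal/mol above the complex of the two partners, in free energy (harmonic, 1 M) at ωB97M-V/def2-TZVP//B3LYP-D3(BJ)/def2-SVP in the gas phase. The step closes with a -33.5 kcal/mol reaction energy between the minima at the two ends of the path, in free energy (harmonic, 1 M) at ωB97M-V/def2-TZVP//B3LYP-D3(BJ)/def2-SVP in the gas phase.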